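What does the top of the path look like when these two molecules join, and how high does it stand? The step as drawn is `C/[CH:7]=[N+:6]1/CCC(=O)[N-:1]1.C[N:2]=[CH2:9]>>C[C@H:7]1[N:6]2CCC(=O)[N:1]2[CH2:9][N:2]1C`. As drawn, from left to right, this step is a 1,3-dipolar cycloaddition of an azomethine imine to an imine. Partner A is `C/[CH:7]=[N+:6]1/CCC(=O)[N-:1]1`, which bears N1, N6 and C7, and partner B is `[CH2:9]=[N:2]C`, which bears N2 and C9.

In partner A, N6 carries the formal positive charge and a double bond to C7, which bears a methyl group and one hydrogen. N1 carries the formal negative charge; it is bonded to N6 and to the carbonyl carbon of a five-membered ring. In partner B, N2 bears a methyl group and a double bond to C9, a methylene end. Two bonds form, C7-N2 and N1-C9. In the same step, C7-N6 drops to a single bond and N2-C9 drops to a single bond. The product is drawn with two five-membered rings.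

Does the path pass through an intermediate? The path runs in one stage. How long are the new bonds at the saddle point, and how far have they come? By bond order is meant the Wiberg bond order in the IAO basis, by charge the IAO charge, at B3LYP-D3(BJ)/def2-SVP. The optimised structure has 2.03 Å for C7-N2 and 2.08 Å for N1-C9 at the transition state. For comparison, the path closes with C7-N2 measuring 1.47 Å at the product end of the path and N1-C9 measuring 1.45 Å. Back at the transition state, the bond order of C7-N2 at the transition state, 0.44, and that of N1-C9, 0.41, are about the same. The two drawn double bonds appear there with a C7-N6 bond order of 1.32 at the transition state and an N2-C9 bond order of 1.49. The two forming bonds have made 43% of their change in bond order on average, and this is a central transition state.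

Which partner gives electrons? The frontier orbitals offer two pairings, a gap of 5.7 eV from the HOMO of partner A to the LUMO of partner B at B3LYP-D3(BJ)/def2-SVP and a gap of 5.5 eV from the HOMO of partner B to the LUMO of partner A at B3LYP-D3(BJ)/def2-SVP. In the saddle-point structure, partner A has given up 0.04 e of charge at the transition state, and partner B has taken up 0.04 e of charge at the transition state.

How high is this point? Unless something else is named, an energy here is a free energy (low modes after Grimme, 1 atm) at ωB97M-V/def2-TZVP on geometries from B3LYP-D3(BJ)/def2-SVP in the gas phase and a barrier is counted from the separated molecules. This step's numbers are for its exo transition state. The climb comes out as a 31.5 kcal/mol barrier at ωB97M-V/def2-TZVP//B3LYP-D3(BJ)/def2-SVP in the gas phase, in free energy (low modes after Grimme, 1 atm), above the separated molecules. Where does the step end? The calculation gives a -13.9 kcal/mol reaction energy at ωB97M-V/def2-TZVP//B3LYP-D3(BJ)/def2-SVP in the gas phase, in free energy (low modes after Grimme, 1 atm), between the separate, relaxed molecules of the two sides.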